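What can be read off the drawing before any number is asked for? The reactant `CS[C:9](=[S:5])[O:7][C@H:4](C#N)[CH3:6]` is a chain in which C4 carries a cyano group, the oxygen O7 and the methyl carbon C6. O7 is joined to C9, and C9 bears a methylthio group and the doubly bonded sulfur S5. H6 is one of the hydrogens on C6. The products are `CS[C:9]([SH:5])=[O:7]` and `N#C[CH:4]=[CH2:6]`. Comparing the two sides shows what must happen. H6-S5 forms, H6-C6 breaks and C4-O7 breaks. C6-C4 rises to a double bond, O7-C9 rises to a double bond, and C9-S5 drops to a single bond. The reacting atoms H6, C6, C4, O7, C9 and S5 make up a ring of six atoms at the transition state.

What would one expect from this alone? The forecaster reasoned that S5 would take H6 from C6 around the ring while C4-O7 gives way. It expected no intermediate on the way, since it judged an ion pair from splitting C4-O7 alone to be unattractive without a medium around it. The forecaster thought that the cyano group on C4 would resist positive charge there and would make C4-O7 reluctant to let go. The forecaster argued that the hydrogen transfer would therefore have to feed C6-C4 before the oxygen could leave, and it expected a late transition state. It guessed that the stretching of H6-C6 would begin the transfer and that H6-S5 would tighten only as the hydrogen arrives. The forecaster held that the cyclic arrangement and the conflicting demands should keep the barrier from being cheap.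

A sceptic needs conventions before accepting any figure. For energies: unless something else is named, an energy here is an electronic energy at B3LYP-D3(BJ)/def2-SVP in the gas phase, and a barrier is counted from the minimum at the reactant end of the path. For the bonds: the bond orders are of Wiberg's kind, in the IAO basis and the charges are IAO charges.

Where do the three bonds drawn as forming or breaking stand near the reactant end of the path? The calculation gives that at 4% of the stretch of the path in which the bonds change the electronic energy at B3LYP-D3(BJ)/def2-SVP in the gas phase is 16.0 kcal/mol above the minimum at the reactant end of the path, with H6-S5 at 2.21 Å (bond order 0.05), H6-C6 at 1.10 Å (0.89), C4-O7 at 1.53 Å (0.85).

How many stages separate this point from the products? On that count, the blind forecast that the path would run in one stage holds: the path has a single stage.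

How high is the top of the path? The calculation gives a 32.6 kcal/mol barrier in electronic energy above the minimum at the reactant end of the path at B3LYP-D3(BJ)/def2-SVP in the gas phase. On the same geometries, a second method gives a 40.6 kcal/mol barrier in electronic energy above the minimum at the reactant end of the path at ωB97M-V/def2-TZVP//B3LYP-D3(BJ)/def2-SVP in the gas phase. On the height: the blind forecast of 34.0 kcal/mol for the barrier in electronic energy above the minimum at the reactant end of the path at B3LYP-D3(BJ)/def2-SVP in the gas phase came out 1.4 kcal/mol too high, which counts as a hit.

Where along the bond changes does that top lie? According to the calculation, the transition state comes at 54% of the stretch of the path in which the bonds change. On its position, the blind forecast that the transition state would be late does not hold: judged by how far the bond changes have come, the transition state is central.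

How do C4-O7 and H6-C6 compare at that place? The bond orders say that at the transition state, H6-C6 is less advanced than C4-O7. On this measure, the forecaster's guess that the hydrogen transfer would run ahead of the oxygen's departure does not hold.

What of the two bonds to H6, which the forecaster had put in sequence? The calculation finds that H6-C6 reaches half of its change at 63% of the stretch of the path in which the bonds change, and that H6-S5 reaches half of its change at 65% of that stretch. On the sequence: the blind forecast that H6-C6 would change before H6-S5 along the path stays open: the calculation does not settle it.

What remains is to look at the same three bonds near the product end of the path. The calculation gives that at 94% of the stretch of the path in which the bonds change the electronic energy at B3LYP-D3(BJ)/def2-SVP in the gas phase is 14.1 kcal/mol above the minimum at the reactant end of the path, with H6-S5 at 1.36 Å (bond order 0.90), H6-C6 at 1.90 Å (0.06), C4-O7 at 2.31 Å (0.04).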